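Student: If I quote a barrier for this rearrangement, how far does the number depend on the level I name with it?

Tutor: Begin with the ring of atoms in which the bonds change. In `c1cc([C@H:8]([O:6][CH:9]=[CH2:4])[CH:7]=[CH2:3])co1` you can walk along a chain of six atoms: C3, C7, C8, O6, C9, C4. C8 carries the furyl group, the vinyl group made of C7 and C3, and the ether oxygen O6; O6 in turn carries the second vinyl group, C9 and C4. The two ends of the chain, C3 and C4, are both terminal methylene carbons and are not bonded to each other in the reactant.

Now compare with the product, `c1cc(/[CH:8]=[CH:7]\[CH2:3][CH2:4][CH:9]=[O:6])co1`. C4-C3 forms, and O6-C8 breaks. Around them the double bonds shift by one place. C9-O6 rises to a double bond and gives the aldehyde, while C8-C7 rises to a double bond next to the furan. C4-C9 drops to a single bond, and C7-C3 drops to a single bond. At the saddle point the reacting atoms form a ring of six atoms, and the optimised structure has it as a chair.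

That is all the drawn structures tell us. How high is the saddle point above the reactant, and what does each level make of it? Here a convention is needed: barriers are counted from the reactant at its lowest located minimum; unless something else is named they are given in electronic energy, in the gas phase, at B3LYP-D3(BJ)/def2-SVP. The saddle point and the minima on both sides were optimised at that level; each other level is a single point on those geometries.

At the geometry's own level the calculation finds a 24.1 kcal/mol barrier in electronic energy above the reactant at its lowest located minimum at B3LYP-D3(BJ)/def2-SVP in the gas phase. The step ends with a reaction energy of -21.7 kcal/mol in electronic energy between the separate, relaxed molecules of the two sides at B3LYP-D3(BJ)/def2-SVP in the gas phase.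

Take next the level whose name differs only in the dispersion term. It yields a 26.5 kcal/mol barrier in electronic energy above the reactant at its lowest located minimum at B3LYP/def2-SVP//B3LYP-D3(BJ)/def2-SVP in the gas phase. As for the shift, set against B3LYP-D3(BJ)/def2-SVP, B3LYP/def2-SVP//B3LYP-D3(BJ)/def2-SVP raises the barrier, counted from the reactant at its lowest located minimum, by 2.3 kcal/mol, both in electronic energy in the gas phase. For the two sides of the step it has a reaction energy of -21.9 kcal/mol in electronic energy between the separate, relaxed molecules of the two sides at B3LYP/def2-SVP//B3LYP-D3(BJ)/def2-SVP in the gas phase.

Then comes the level with another functional and another basis set. Here the result is a 29.9 kcal/mol barrier in electronic energy above the reactant at its lowest located minimum at ωB97X-D/6-311+G(d,p)//B3LYP-D3(BJ)/def2-SVP in the gas phase. The two sides are separated by a reaction energy of -22.1 kcal/mol in electronic energy between the separate, relaxed molecules of the two sides at ωB97X-D/6-311+G(d,p)//B3LYP-D3(BJ)/def2-SVP in the gas phase. And the shift you asked about: set against B3LYP-D3(BJ)/def2-SVP, ωB97X-D/6-311+G(d,p)//B3LYP-D3(BJ)/def2-SVP raises the barrier, counted from the reactant at its lowest located minimum, by 5.8 kcal/mol, both in electronic energy in the gas phase.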